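On seeing the structures, the forecaster thought of a skeletal rearrangement in which a carbon group moves from carbon to nitrogen while a chain closes into a small ring. The open-chain reactant is `[H]/N=[CH:9]\[C@H:5](C)C/[C:4](N)=[N:6]/N` and the product is `[H]/N=[CH:9]\[N:6](N)[C@:4]1(N)C[C@H:5]1C`.

What has to change can be read off the drawing. The bond C5-C9 breaks. The bond C9-N6 forms, and the bond C5-C4 forms. C5, the methylene carbon and C4 then make up a three-membered ring in the product. C4 carries an amino group on both sides of the arrow.

How high should the barrier be? The forecaster reasoned that nothing in the groups would make the step easy. It reasoned that closing a small ring from an open chain should cost energy, and that C9 would have to give up its old bond before the new one could pay anything back. The forecaster thought that the lone pair on N6 might help somewhat, since it should be drawn toward the imine carbon C9. The forecaster concluded that the barrier should lie above those of ordinary pericyclic steps.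

How long should the two new bonds be at the saddle point? The forecaster expected C5-C4 to be still long there, since the ring should close only as the migrating group departs. It expected C9-N6 to be somewhat shorter than that, because the lone pair on N6 should engage C9 from the start.

Where on the path should the saddle point sit? The forecaster pictured the old bond as stretched and expected both new bonds to be about equally developed. The forecaster concluded that the transition state would be central.

Now the calculation, beginning with the geometry. In the optimised saddle point the reacting atoms C5, C9, N6 and C4 form a ring of four atoms. The ring-closing bond appears there as C5-C4 at 2.17 Å at the transition state, against C5-C4 at 1.51 Å at the product end of the path. On this distance, the blind forecast of 2.15 Å for C5-C4 at the transition state was 0.02 Å too short, which counts as a hit.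

The bond to nitrogen is the next to ask about. The same structure has C9-N6 at 1.47 Å, and the product minimum has C9-N6 at 1.39 Å at the product end of the path. The blind forecast of 2.05 Å for C9-N6 at the transition state was 0.58 Å too long.

The departing bond completes the geometry. It is found as C5-C9 at 2.41 Å, having started as C5-C9 at 1.52 Å at the reactant end of the path.

How far has each bond come? For what follows, charges are IAO charges and bond orders are Wiberg bond orders in the IAO basis, at B3LYP-D3(BJ)/def2-SVP. In these terms C9-N6 stands at 82% of its change in bond order at the transition state, and C5-C9 stands at 76% of its change in bond order. For the ring closure, C5-C4 stands at 33% of its change in bond order. Side by side, the bond order of C5-C4 at the transition state, 0.31, is smaller than that of C9-N6, 0.92. The two new bonds are thus less evenly developed than the forecaster expected, with C9-N6 well ahead. As for the sequence, along the path C9-N6 changes before C5-C4, and the path has a single stage. The charges at the carbon that changes partners are C5 with a charge of -0.12 e at the reactant end of the path and C5 with a charge of -0.28 e at the transition state. Over all three bonds, on average the three forming and breaking bonds stand at 64% of their change in bond order. Regarding the place of the saddle point on the path: the blind forecast that the transition state would be central does not hold: the saddle point is late.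

What remains is the energy. The convention comes before the values: the level is ωB97M-V/def2-TZVP//B3LYP-D3(BJ)/def2-SVP in the gas phase and the energies are given in electronic energy, unless something else is named; a barrier is counted from the minimum at the reactant end of the path. Between its two ends the step has a reaction energy in electronic energy between the minima at the two ends of the path at ωB97M-V/def2-TZVP//B3LYP-D3(BJ)/def2-SVP in the gas phase that comes to 21.3 kcal/mol. With the functional of the geometry itself the calculation gives a barrier of 72.7 kcal/mol in electronic energy above the minimum at the reactant end of the path at B3LYP-D3(BJ)/def2-SVP in the gas phase. A second functional on the same structures yields a barrier of 79.5 kcal/mol in electronic energy above the minimum at the reactant end of the path at M06-2X/def2-TZVP//B3LYP-D3(BJ)/def2-SVP in the gas phase. The third value is a barrier of 80.1 kcal/mol in electronic energy above the minimum at the reactant end of the path at ωB97M-V/def2-TZVP//B3LYP-D3(BJ)/def2-SVP in the gas phase. Set against that value, the blind forecast of 55.0 kcal/mol for the barrier in electronic energy above the minimum at the reactant end of the path at ωB97M-V/def2-TZVP//B3LYP-D3(BJ)/def2-SVP in the gas phase was 25.1 kcal/mol too low.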